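Which groups sit at the reacting atoms in `CC(C)[C@@:7](C)([CH3:8])[N+:2](C)(C)[O-:4]>>CC(C)[C:7](C)=[CH2:8].C[N:2](C)[OH:4]`? C7 carries an isopropyl group, a methyl group, the methyl carbon C8 and N2, and it holds no hydrogen of its own. N2 bears a positive formal charge, and O4, bonded to N2, bears a negative one. H8 is one of the three hydrogens on C8.

As drawn, from left to right, this step is a Cope elimination.

What are the molecules on the two sides? The left side holds one molecule, `CC(C)[C:7](C)([CH3:8])[N+:2](C)(C)[O-:4]`, a tertiary amine oxide with N2 as its nitrogen and O4 as its oxygen. The right side holds two molecules. One is the alkene `[CH2:8]=[C:7](C)C(C)C`, whose doubly bonded carbons are C7 and C8. The other is the hydroxylamine `C[N:2](C)[OH:4]`, which contains N2 and O4.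

Which bonds are gone on the product side? C7-N2 breaks, and this bond is the one that separates the hydrocarbon part from the nitrogen part. H8-C8 breaks as well.

Which bonds are new on the product side? H8-O4 forms, and O4 is now the oxygen of a hydroxyl group. C8-C7 rises to a double bond.

What becomes of the formal charges? The right side has none: N2 and O4 are both drawn neutral in the hydroxylamine.

The two reaction energies told here are taken between the separate, relaxed molecules of the two sides, as the product side's energy less the reactant side's; geometries, harmonic frequencies and energies are all computed at B3LYP-D3(BJ)/def2-SVP in the gas phase; the class is one in which one molecule becomes two.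

In electronic energy the reaction energy is 0.4 kcal/mol, with zero-point energy -3.5 kcal/mol: this step's correction comes to -3.9 kcal/mol.

Zero-point energy is what vibrations hold even at absolute zero; where one molecule splits, some of its vibrations turn into translation and rotation of the two parts, which takes from the product side's zero-point energy.

Over all 8,144 computed steps in which one molecule becomes two, whatever their class, none larger than 24 non-hydrogen atoms, the middle one of the corrections is -3.8 kcal/mol; four in five stay between -5.0 kcal/mol and -2.4 kcal/mol; so a step of no known class is estimated by its electronic reaction energy less 3.8 kcal/mol, with 1.4 kcal/mol as the margin.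

In this one class 66 steps are counted: median correction -4.0 kcal/mol, four fifths of them between -4.3 kcal/mol and -3.6 kcal/mol; this step's own correction lies inside that range.

For a further step of the class: take 4.0 kcal/mol off its electronic reaction energy to obtain the one with zero-point energy; margin 0.4 kcal/mol, that range's farthest reach from its median; a margin here is on the correction alone, not on the reaction energy's own accuracy.

For this step the coarser estimate is -3.4 kcal/mol, the computed value -3.5 kcal/mol: 0.1 kcal/mol away, inside the coarser rule's margin of 1.4 kcal/mol.

With the class known, 0.4 kcal/mol less 4.0 kcal/mol comes to -3.6 kcal/mol, which leaves 0.1 kcal/mol to the computed -3.5 kcal/mol, inside the class's margin of 0.4 kcal/mol; on this step neither rule is the closer.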